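`C[C:9](/[C:8](N)=[CH:1]\O)=[C:3](/C)N`

The ring to keep in view is the one of four reacting atoms at the saddle point, C1, C8, C9 and C3, in the step `C[C:9](/[C:8](N)=[CH:1]\O)=[C:3](/C)N>>C[C:9]1=[C:8](N)[CH:1](O)[C:3]1(C)N`. Reading the open chain from the drawing: C1 carries the hydroxyl group and one hydrogen, C8 an amino group, C9 a methyl group, and C3 a methyl and an amino group. C8-C1 and C9-C3 are drawn double, C8-C9 single. Nothing is lost or gained, so this is a rearrangement of one molecule. C3-C1 forms and closes a four-membered ring in the drawn product. C8-C1 drops to a single bond, C9-C3 drops to a single bond, and C8-C9 rises to a double bond.

The saddle point and the minima on both sides were optimised at B3LYP-D3(BJ)/def2-SVP in the gas phase. Every other level below is a single point on those geometries. Open questions for later me: how high is the barrier of this ring closure, what is the energy gap between the open chain and the ring, and how far do these numbers differ from level to level?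

Convention for these notes: what follows is electronic energy at B3LYP-D3(BJ)/def2-SVP in the gas phase wherever nothing else is named, with each barrier counted from the minimum at the reactant end of the path. For the ring closure, the calculation has a barrier in electronic energy above the minimum at the reactant end of the path at B3LYP-D3(BJ)/def2-SVP in the gas phase that comes to 40.0 kcal/mol. The two ends of the step are separated by a reaction energy in electronic energy between the minima at the two ends of the path at B3LYP-D3(BJ)/def2-SVP in the gas phase that comes to 6.0 kcal/mol.

Next in line is B3LYP/def2-SVP, with the dispersion term left off and the basis set unchanged. That single point brings a barrier in electronic energy above the minimum at the reactant end of the path at B3LYP/def2-SVP//B3LYP-D3(BJ)/def2-SVP in the gas phase that comes to 40.1 kcal/mol. For the two ends, the entry is a reaction energy in electronic energy between the minima at the two ends of the path at B3LYP/def2-SVP//B3LYP-D3(BJ)/def2-SVP in the gas phase that comes to 5.2 kcal/mol. At B3LYP-D3(BJ)/def2-SVP, in electronic energy, the D3(BJ) dispersion term moves the barrier, counted from the minimum at the reactant end of the path, by 0.1 kcal/mol, which counts as about the same.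

Now a different functional and a different basis set: M06-2X/def2-TZVP. The ring closure here carries a barrier in electronic energy above the minimum at the reactant end of the path at M06-2X/def2-TZVP//B3LYP-D3(BJ)/def2-SVP in the gas phase that comes to 44.0 kcal/mol. The two ends come with a reaction energy in electronic energy between the minima at the two ends of the path at M06-2X/def2-TZVP//B3LYP-D3(BJ)/def2-SVP in the gas phase that comes to 5.8 kcal/mol. Set against the level of the geometry, in electronic energy in the gas phase, the change from B3LYP-D3(BJ)/def2-SVP to M06-2X/def2-TZVP//B3LYP-D3(BJ)/def2-SVP raises the barrier, counted from the minimum at the reactant end of the path, by 4.0 kcal/mol.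

One more single point to write down. For the ring closure, the calculation arrives at a barrier in electronic energy above the minimum at the reactant end of the path at ωB97M-V/def2-TZVP//B3LYP-D3(BJ)/def2-SVP in the gas phase that comes to 42.4 kcal/mol. Its entry for the two ends is a reaction energy in electronic energy between the minima at the two ends of the path at ωB97M-V/def2-TZVP//B3LYP-D3(BJ)/def2-SVP in the gas phase that comes to 3.0 kcal/mol. Set against the level of the geometry once more, in electronic energy in the gas phase, the change from B3LYP-D3(BJ)/def2-SVP to ωB97M-V/def2-TZVP//B3LYP-D3(BJ)/def2-SVP raises the barrier, counted from the minimum at the reactant end of the path, by 2.4 kcal/mol.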